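`CC[C:2]#[N+:1][O-:7].C[C:6]#[C:3]CO`

Five atoms form the ring of the reacting atoms at the saddle point of this step, C2, N1 and O7 from one molecule and C6 and C3 from the other: `CC[C:2]#[N+:1][O-:7].C[C:6]#[C:3]CO>>CC[c:2]1[n:1][o:7][c:3](CO)[c:6]1C`. As drawn, from left to right, this step is a 1,3-dipolar cycloaddition of a nitrile oxide to an alkyne.

Look at the two partners as drawn. In `CC[C:2]#[N+:1][O-:7]`, C2 carries the ethyl group and is triply bonded to N1, which bears the positive charge, while O7 on N1 bears the negative one. In `C[C:6]#[C:3]CO`, C6 carries the methyl group and C3 carries the hydroxymethyl group. Two bonds form, C2-C6 and O7-C3. That gives `CC[c:2]1[n:1][o:7][c:3](CO)[c:6]1C`, a five-membered ring in which the ethyl, methyl and hydroxymethyl groups sit on C2, C6 and C3.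

The saddle point and the minima on both sides were optimised at B3LYP-D3(BJ)/def2-SVP, and every other level here is a single point on those geometries. As someone who has to plan around a number like this, I have two questions. How high is the barrier at each level? And how far apart do the levels put it?

Unless something else is named, an energy here is an electronic energy at B3LYP-D3(BJ)/def2-SVP in the gas phase and a barrier is counted from the separated molecules. The calculation that located the saddle point reports a barrier of 8.5 kcal/mol above the separated molecules, in electronic energy at B3LYP-D3(BJ)/def2-SVP in the gas phase. I take the level that keeps the basis set of the optimisation next, then the one that has another basis set too. The first of these single points gives a barrier of 9.1 kcal/mol above the separated molecules, in electronic energy at PBE0-D3(BJ)/def2-SVP//B3LYP-D3(BJ)/def2-SVP in the gas phase. The second gives a barrier of 12.0 kcal/mol above the separated molecules, in electronic energy at M06-2X/6-31G(d)//B3LYP-D3(BJ)/def2-SVP in the gas phase.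

Now for the energy of the whole step, from the starting molecules to the finished ring. The optimisation level comes out at a -80.4 kcal/mol reaction energy between the separate, relaxed molecules of the two sides, in electronic energy at B3LYP-D3(BJ)/def2-SVP in the gas phase. The first single point gives a -87.6 kcal/mol reaction energy between the separate, relaxed molecules of the two sides, in electronic energy at PBE0-D3(BJ)/def2-SVP//B3LYP-D3(BJ)/def2-SVP in the gas phase. The second gives a -86.5 kcal/mol reaction energy between the separate, relaxed molecules of the two sides, in electronic energy at M06-2X/6-31G(d)//B3LYP-D3(BJ)/def2-SVP in the gas phase.

Back to the barrier, with each single point set against the level of the geometry, in the same order as before. In electronic energy in the gas phase, the change from B3LYP-D3(BJ)/def2-SVP to PBE0-D3(BJ)/def2-SVP//B3LYP-D3(BJ)/def2-SVP moves the barrier, counted from the separated molecules, by 0.6 kcal/mol: the two values count as about the same. In electronic energy in the gas phase, the change from B3LYP-D3(BJ)/def2-SVP to M06-2X/6-31G(d)//B3LYP-D3(BJ)/def2-SVP raises the barrier, counted from the separated molecules, by 3.5 kcal/mol. Outside that comparison, ωB97M-V/def2-TZVP, which benchmarks usually find more accurate, gives this step a reaction energy of -82.4 kcal/mol on the same geometries. ωB97M-V/def2-TZVP also gives this step a barrier of 14.0 kcal/mol, though it may overshoot there.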